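Read from the structures as drawn, the case is a transfer of two hydrogen atoms between two small molecules, `C[CH2:2][CH3:4].N/[CH:6]=[CH:1]/N>>C[CH:2]=[CH2:4].N[CH2:6][CH2:1]N`. In `C[CH2:2][CH3:4]` the carbon C2 carries a methyl group, the hydrogen H2 and the neighbouring carbon C4, which is a terminal carbon and carries H4. In `N/[CH:6]=[CH:1]/N` the carbons C1 and C6 are joined by a double bond, and each of them bears one amino group. The products are `[CH2:4]=[CH:2]C` and `N[CH2:6][CH2:1]N`. Two bonds break, C2-H2 and C4-H4. Two bonds form, H2-C1 and H4-C6. C2-C4 rises to a double bond, and C1-C6 drops to a single bond. At the transition state the reacting atoms form a ring of six atoms.

What would one expect from these structures alone? The forecaster reasoned that the bonds from carbon to hydrogen in the alkane are strong and carry no activating group. It reasoned that parting two of them within one transition state would be costly. The forecaster mistakenly thought that the amino groups, which in fact stabilise the double bond that is lost, should supply some driving force, and inferred that the barrier should come down somewhat from that of two plain hydrocarbons. The forecaster argued that H2 should be the weaker-bound of the two hydrogens, since it stands on the carbon with two carbon neighbours. H2-C1 was therefore expected to change before C4-H4. The forecaster pictured a transition state that would be central, with every changing bond partly made or partly parted. It expected a path in one stage, with no intermediate on the way.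

The path itself needs two conventions. For the energies, the level is B3LYP-D3(BJ)/def2-SVP in the gas phase and the energies are given in electronic energy, unless something else is named; a barrier is counted from the complex of the two partners. For the bonds, the bond orders are of Wiberg's kind, in the IAO basis and the charges are IAO charges.

The place to look at in the molecule is the ring of six atoms at the top of the profile, where each hydrogen stands between the carbon it leaves and the carbon it joins: 50% into the stretch of the path in which the bonds change, the electronic energy at B3LYP-D3(BJ)/def2-SVP in the gas phase stands at 52.7 kcal/mol above the complex of the two partners; H2-C1 is 1.44 Å long (bond order 0.41), H4-C6 is 1.29 Å long (0.57), C2-H2 is 1.31 Å long (0.53), C4-H4 is 1.50 Å long (0.38). On the location of the saddle point, the transition state lies at 50% of the stretch of the path in which the bonds change. The blind forecast that the transition state would be central holds: judged by how far the bond changes have come, the transition state is central.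

The height of this point is the next question. The profile has a barrier in electronic energy above the complex of the two partners at B3LYP-D3(BJ)/def2-SVP in the gas phase that comes to 52.7 kcal/mol. A single-point energy on the same geometry yields a barrier in electronic energy above the complex of the two partners at ωB97M-V/def2-TZVP//B3LYP-D3(BJ)/def2-SVP in the gas phase that comes to 59.0 kcal/mol. Regarding the height, the blind forecast of 52.0 kcal/mol for the barrier in electronic energy above the complex of the two partners at B3LYP-D3(BJ)/def2-SVP in the gas phase came out 0.7 kcal/mol too low, which counts as a hit.

How far do the two hydrogens differ in their progress? One statement is available for the saddle point: at the transition state, C2-H2 is less advanced than H4-C6. Along the path, H2-C1 reaches half of its change at 53% of the stretch of the path in which the bonds change, and C4-H4 reaches half of its change at 45% of that stretch. Concerning the sequence, the blind forecast that H2-C1 would change before C4-H4 along the path has the numbers leaning against it: they put C4-H4 ahead, though not by enough on every measure for a firm call.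

As to the form of the profile, the forecast that the path would run in one stage holds: the path has a single stage.

What remains to inspect is the product end, where H2 and H4 sit on the carbons of the former double bond and the distances back to C2 and C4 can be read: 100% into the stretch of the path in which the bonds change, the electronic energy at B3LYP-D3(BJ)/def2-SVP in the gas phase stands at 25.3 kcal/mol above the complex of the two partners; H2-C1 is 1.10 Å long (bond order 0.89), H4-C6 is 1.11 Å long (0.90), C2-H2 is 1.86 Å long (0.05), C4-H4 is 1.94 Å long (0.05).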